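Three atoms carry labels in the drawing, and the groups around them can be read directly: `Clc1ccc(-c2cccc[c:3]2[N+:2]#[C-:6])cc1>>Clc1ccc(-c2cccc[c:3]2[C:6]#[N:2])cc1`.

The step drawn here, read from left to right, is a rearrangement of an isocyanide to a nitrile.

Which atoms react? C3 is a carbon of a six-membered benzene ring. It bears N2, and N2 is joined by a triple bond to C6, the terminal carbon of the isocyanide group. As drawn, N2 carries a formal positive charge and C6 a formal negative charge. C6 bears no further atom.

What stands next to C3? One ring neighbour of C3 bears a second benzene ring, attached through a single bond between two ring carbons. The isocyanide group and this aryl group therefore stand ortho to each other on the first ring. The second ring holds a chlorine atom para to the link between the rings. The four remaining carbons of the first ring each bear a hydrogen.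

Which bonds change? There are two: C3-C6 forms and C3-N2 breaks. Both bonds are at C3, and they involve the two ends of the triple-bonded unit. The link between the rings and the chlorine atom are drawn the same on both sides.

What is new in the product? The formal charges are gone from N2 and C6. C3 now bears C6 through the new bond, C6 keeps its triple bond to N2, and N2 is the terminal atom of a cyano group.

In this class one molecule passes through the saddle point; level, geometries and harmonic frequencies: B3LYP-D3(BJ)/def2-SVP, gas phase; both barriers count from the reactant at its lowest located minimum. The energy that vibrations keep at absolute zero, the zero-point energy, differs between starting point and saddle point: that difference is added. 42.1 kcal/mol in electronic energy, 40.5 kcal/mol with zero-point energy: a correction of -1.6 kcal/mol. In the 192 reactions counted for this class the median correction is -1.6 kcal/mol, four in five from -1.8 kcal/mol to -1.6 kcal/mol. Among these reactions a correction of -1.6 kcal/mol brought the electronic barrier to the one with zero-point energy, within a margin of 0.2 kcal/mol, in at least four cases in five. Here: 40.5 kcal/mol with the median correction, 40.5 kcal/mol by the calculation: 0.0 kcal/mol apart, inside the margin.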